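Here is the step on the board, and I want you to read it slowly: `CC/[CH:1]=[N+:4](\C)[CH2-:5].c1cc([C:8]#[CH:3])co1>>CC[C@H:1]1[N:4](C)[CH2:5][CH:3]=[C:8]1c1ccoc1`. The forecaster's first thought was that the ylide on the left should be a strongly nucleophilic dipole because it carries no stabilizing acceptor group. The step drawn here, read from left to right, is a 1,3-dipolar cycloaddition of an azomethine ylide to an alkyne. Partner A is `[CH2-:5]/[N+:4](C)=[CH:1]/CC`, which bears C1, N4 and C5, and partner B is `[CH:3]#[C:8]c1ccoc1`, which bears C3 and C8.

Notice where the groups sit. C1 carries the ethyl group, C8 carries the furan ring, N4 carries a methyl group, and C5 and C3 carry only hydrogens. Which bonds must form? C1-C8 and C5-C3 form, so a ring of five atoms closes through C1, N4, C5, C3 and C8. C1-N4 drops to a single bond, and C8-C3, drawn triple on the left, is drawn double on the right.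

What would you guess for the two new bonds? The forecaster reasoned that the bare methylene end C5 would be the most nucleophilic end of the dipole. It also reasoned that the terminal carbon C3 would be the open end of the alkyne, so it expected C5-C3 to be the shorter of the two forming bonds. It expected C1-C8 to stay noticeably longer because that bond joins two substituted carbons. How far along should the saddle point be? The forecaster reasoned that a reactive dipole and a strongly exothermic ring closure would give an early transition state. And the barrier? The forecaster expected a small electronic barrier, but it also reasoned that bringing two molecules together would add a free-energy cost on top.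

Now let us turn to the calculation. The level is ωB97M-V/def2-TZVP//B3LYP-D3(BJ)/def2-SVP in the gas phase, the energies are given in free energy (low modes after Grimme, 1 M) and a barrier is counted from the separated molecules, unless something else is named. The overall step carries a reaction energy of -75.7 kcal/mol in free energy (low modes after Grimme, 1 M) between the separate, relaxed molecules of the two sides at ωB97M-V/def2-TZVP//B3LYP-D3(BJ)/def2-SVP in the gas phase. What lies between the two ends? The path runs in one stage. How high is the climb? With the saddle point and the minima on both sides kept as optimised at B3LYP-D3(BJ)/def2-SVP, the barrier in free energy (low modes after Grimme, 1 M) above the separated molecules in the gas phase comes to 6.9 kcal/mol at B3LYP-D3(BJ)/def2-SVP, 14.8 kcal/mol at B3LYP/6-31G(d), 8.4 kcal/mol at M06-2X/6-311+G(d,p), 9.2 kcal/mol at ωB97X-D/6-311+G(d,p) and 9.6 kcal/mol at ωB97M-V/def2-TZVP. The blind forecast of 19.0 kcal/mol for the barrier in free energy (low modes after Grimme, 1 M) above the separated molecules at ωB97M-V/def2-TZVP//B3LYP-D3(BJ)/def2-SVP in the gas phase was 9.4 kcal/mol too high.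

What do the frontier orbitals of the two partners offer? The gap from the HOMO of partner B to the LUMO of partner A at B3LYP-D3(BJ)/def2-SVP, 6.4 eV, is larger than the gap from the HOMO of partner A to the LUMO of partner B at B3LYP-D3(BJ)/def2-SVP, 3.4 eV. And what does it cost to shape the partners for the saddle point? The electronic distortion energy of partner A at B3LYP-D3(BJ)/def2-SVP in the gas phase, 2.7 kcal/mol, and that of partner B, 3.7 kcal/mol, are about the same. Once shaped, the partners meet with an electronic interaction energy of -12.2 kcal/mol between the two distorted partners at the transition state at B3LYP-D3(BJ)/def2-SVP in the gas phase.

Now look at the saddle point itself. The optimised structure has C1-C8 measuring 2.70 Å at the transition state. The forecast of 2.45 Å for C1-C8 was 0.25 Å too short. Turn to the other new bond, and you find C5-C3 measuring 2.49 Å. The forecast of 2.20 Å for C5-C3 was 0.29 Å too short. For scale, the path closes with C1-C8 measuring 1.54 Å at the product end of the path and C5-C3 measuring 1.51 Å.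

How far have the electrons moved? Bond orders are Wiberg bond orders in the IAO basis and charges are IAO charges, at B3LYP-D3(BJ)/def2-SVP. Partner A has given up 0.16 e of charge at the transition state, and partner B has taken up 0.16 e of charge at the transition state. In the forming ring you can read C1-C8 with a bond order of 0.12 at the transition state and C5-C3 with a bond order of 0.20. C1-C8 has made 10% of its change in bond order, and C5-C3 has made 16% of its change in bond order. On average the two forming bonds stand at 13% of their change in bond order. The blind forecast that the transition state would be early holds: this is an early transition state.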